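Let us start with what stands on the board. The first molecule, `C=[C:5]=[CH:3][CH2:4]C`, is an allene: C5 is its central carbon, doubly bonded on one side to a terminal methylene end and on the other to C3. C3 carries one hydrogen and is singly bonded to C4, and C4 bears a methyl group and the hydrogen we label H4. The second molecule, `N[C:7]#[CH:2]`, is an alkyne with an amino group on C7 and a lone hydrogen on C2.

Now we look at the product, `C=[C:5]([C:7](N)=[CH2:2])/[CH:3]=[CH:4]\C`. C7 is joined to C5, so C7-C5 forms. The former H4 sits on C2, so C2-H4 forms, and C4-H4 breaks. Along the carbon chain, C3-C4 rises to a double bond and C5-C3 drops to a single bond. In the alkyne, the triple bond C7-C2 is drawn as a double bond in the product. We walk around the changing bonds: C5, C3, C4, H4, C2, C7 and back to C5. At the saddle point the reacting atoms form a ring of six atoms.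

That is all the drawing tells us. How high is the saddle point above the two molecules? And how does that number differ from one level to another, when the saddle point and the minima on both sides are kept as optimised? For this we need a convention: the level is B3LYP-D3(BJ)/def2-SVP in the gas phase and the energies are given in electronic energy, unless something else is named; a barrier is counted from the separated molecules.

At the geometry's own level we have a barrier in electronic energy above the separated molecules at B3LYP-D3(BJ)/def2-SVP in the gas phase that comes to 24.6 kcal/mol. Now we go through the others, one name after another. The computation next yields a barrier in electronic energy above the separated molecules at B3LYP/def2-SVP//B3LYP-D3(BJ)/def2-SVP in the gas phase that comes to 31.5 kcal/mol. Set against our starting number, going from B3LYP-D3(BJ)/def2-SVP to B3LYP/def2-SVP//B3LYP-D3(BJ)/def2-SVP, in electronic energy in the gas phase, raises the barrier, counted from the separated molecules, by 6.9 kcal/mol.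

Then we change both the method and the basis set, and the calculation finds a barrier in electronic energy above the separated molecules at M06-2X/def2-TZVP//B3LYP-D3(BJ)/def2-SVP in the gas phase that comes to 32.4 kcal/mol. For this level, going from B3LYP-D3(BJ)/def2-SVP to M06-2X/def2-TZVP//B3LYP-D3(BJ)/def2-SVP, in electronic energy in the gas phase, raises the barrier, counted from the separated molecules, by 7.9 kcal/mol.

One level remains on our board, and it returns a barrier in electronic energy above the separated molecules at ωB97M-V/def2-TZVP//B3LYP-D3(BJ)/def2-SVP in the gas phase that comes to 32.6 kcal/mol. As for its shift, going from B3LYP-D3(BJ)/def2-SVP to ωB97M-V/def2-TZVP//B3LYP-D3(BJ)/def2-SVP, in electronic energy in the gas phase, raises the barrier, counted from the separated molecules, by 8.1 kcal/mol.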